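The drawing: `O=[c:9]1[o:1][c:3](-c2ccc(-c3cccnc3)cc2)[n:8][s:4]1>>O=[C:9]=[O:1].c1cncc(-c2ccc([C:3]#[N+:8][S-:4])cc2)c1`. The forecaster thought at once that the five-membered ring should split in two. I read that ring off the labels: O1, C3, N8, S4, C9. C9 carries the exocyclic oxygen. C3 carries a phenyl ring, and that phenyl ring bears a pyridine ring. Two bonds break: C3-O1 and S4-C9. C9-O1 rises to a double bond, and C3-N8 rises to a triple bond. The step drawn here, read from left to right, is a loss of carbon dioxide from a 1,3,4-oxathiazol-2-one to a nitrile sulfide.

Now the reasoning, step by step. How high is the climb? The forecaster reasoned that carbon dioxide would be a very stable product. It reasoned that the nitrile sulfide would be a high-energy dipole with poor stabilisation. From that balance the forecaster inferred a number for the barrier.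

Next, the two breaking bonds. The forecaster mistakenly reasoned that C3-O1 would be partly stabilised by conjugation with the nitrogen lone pair, which in fact lies in the ring plane, outside the π system. It judged that S4-C9 would be long and weak. The forecaster expected S4-C9 to be stretched considerably further than C3-O1 at the transition state. It pictured both bonds clearly elongated and neither one broken. The forecaster concluded that the transition state would sit midway between reactant and products.

Time to compute. The level is ωB97M-V/def2-TZVP//B3LYP-D3(BJ)/def2-SVP in the gas phase and the energies are given in free energy (low modes after Grimme, 1 atm), unless something else is named; a barrier is counted from the reactant at its lowest located minimum. I start with the two ends of the step, and for them the calculation gives a reaction energy of 7.8 kcal/mol in free energy (low modes after Grimme, 1 atm) between the separate, relaxed molecules of the two sides at ωB97M-V/def2-TZVP//B3LYP-D3(BJ)/def2-SVP in the gas phase. Now the climb itself. For this step I get a 38.6 kcal/mol barrier in free energy (low modes after Grimme, 1 atm) above the reactant at its lowest located minimum at ωB97M-V/def2-TZVP//B3LYP-D3(BJ)/def2-SVP in the gas phase. The blind forecast of 31.0 kcal/mol for the barrier in free energy (low modes after Grimme, 1 atm) above the reactant at its lowest located minimum at ωB97M-V/def2-TZVP//B3LYP-D3(BJ)/def2-SVP in the gas phase lies 7.6 kcal/mol under the calculated value.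

I move to the saddle point. The optimised structure has a single imaginary frequency of 408i cm-1, and the path has a single stage. I take the carbon-oxygen bond now. The ring starts with a C3-O1 distance of 1.37 Å at the reactant end of the path, and the saddle point has a C3-O1 distance of 2.05 Å at the transition state. The forecast of 1.90 Å for C3-O1 is 0.15 Å shorter than the calculated value and counts as a hit.

The sulfur-carbon bond is next. The ring starts with an S4-C9 distance of 1.79 Å at the reactant end of the path, and the saddle point has an S4-C9 distance of 2.20 Å at the transition state. The forecast of 2.30 Å for S4-C9 is 0.10 Å longer than the calculated value and counts as a hit. But the guess that S4-C9 would be stretched considerably further than C3-O1 does not hold: C3-O1 has lengthened more.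

What does the motion at the saddle point look like? C3-O1 makes up 59% of the stretching of the two breaking bonds in the imaginary mode, and S4-C9 makes up 41% of the stretching of the two breaking bonds in the imaginary mode.

I need electron counts now. The bond orders are of Wiberg's kind, in the IAO basis and the charges are IAO charges, at B3LYP-D3(BJ)/def2-SVP. Atom by atom, I set the reactant end and the saddle point side by side. The ring has 0.37 e on C9 at the reactant end of the path, and the saddle point has 0.52 e on C9 at the transition state. For sulfur, the ring has 0.35 e on S4 at the reactant end of the path, and the saddle point has 0.11 e on S4 at the transition state. For the ring oxygen, the ring has -0.30 e on O1 at the reactant end of the path, and the saddle point has -0.43 e on O1 at the transition state.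

Last question: how far has each bond come? The saddle point has C3-N8 with a bond order of 2.22 and C9-O1 with a bond order of 1.55. The bond order of C3-O1 at the transition state, 0.27, is smaller than that of S4-C9, 0.52. C3-O1 has made 74% of its change in bond order at the transition state, and S4-C9 has made 50% of its change in bond order. C3-O1 is further along than S4-C9 at the transition state. The two breaking bonds have made 62% of their change in bond order on average at the transition state. A synchronicity of 0.81 at the transition state completes the count for these two bonds. The blind forecast that the transition state would be central does not hold: the transition state is late.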